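`C[C:2](C)=[S+:6][O-:9].FC(F)(F)C[C:4]#[CH:8]`

Look at the groups first. In the first molecule, C2 carries two methyl groups and is doubly bonded to S6, which bears a formal positive charge; O9 sits on S6 with a formal negative charge. In the second molecule, C4 and C8 share a triple bond. What sits on C4? A methylene group that leads to the trifluoromethyl group. C8 is the terminal carbon and carries one hydrogen.

Written out, the step is `C[C:2](C)=[S+:6][O-:9].FC(F)(F)C[C:4]#[CH:8]>>C[C:2]1(C)[S:6][O:9][CH:8]=[C:4]1CC(F)(F)F`. As drawn, from left to right, this step is a 1,3-dipolar cycloaddition of a sulfine (a thiocarbonyl oxide) to an alkyne. C2-C4 forms, O9-C8 forms, and the product has a five-membered ring. How high is the barrier? And when you quote one number, which energy is it, and counted from where?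

You need a convention first: unless something else is named, barriers are counted from the separated molecules and given in electronic energy, in the gas phase, at ωB97M-V/def2-TZVP//B3LYP-D3(BJ)/def2-SVP. On that convention, the calculation arrives at a barrier that comes to 24.6 kcal/mol above the separated molecules, in electronic energy at ωB97M-V/def2-TZVP//B3LYP-D3(BJ)/def2-SVP in the gas phase. Next comes a barrier that comes to 25.7 kcal/mol above the separated molecules, in electronic energy with zero-point energy at ωB97M-V/def2-TZVP//B3LYP-D3(BJ)/def2-SVP in the gas phase. What about enthalpy? Here you have a barrier that comes to 25.2 kcal/mol above the separated molecules, in enthalpy at ωB97M-V/def2-TZVP//B3LYP-D3(BJ)/def2-SVP in the gas phase. Now turn to free energy, where you meet a barrier that comes to 38.2 kcal/mol above the separated molecules, in free energy (harmonic, 1 atm) at ωB97M-V/def2-TZVP//B3LYP-D3(BJ)/def2-SVP in the gas phase. Treat the low modes differently and you reach a barrier that comes to 39.2 kcal/mol above the separated molecules, in free energy (low modes after Grimme, 1 atm) at ωB97M-V/def2-TZVP//B3LYP-D3(BJ)/def2-SVP in the gas phase.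

What is left? The standard state. A standard state names the reference to which a free energy refers, and for a dissolved species that reference is a fixed molar concentration. On this footing the calculation has a barrier that comes to 36.3 kcal/mol above the separated molecules, in free energy (harmonic, 1 M) at ωB97M-V/def2-TZVP//B3LYP-D3(BJ)/def2-SVP in the gas phase. With the low-mode treatment, you read a barrier that comes to 37.4 kcal/mol above the separated molecules, in free energy (low modes after Grimme, 1 M) at ωB97M-V/def2-TZVP//B3LYP-D3(BJ)/def2-SVP in the gas phase.

Now the starting point. Where else can the count begin? Here the computed value is a barrier that comes to 31.3 kcal/mol above the complex of the two partners, in electronic energy at ωB97M-V/def2-TZVP//B3LYP-D3(BJ)/def2-SVP in the gas phase. In free energy, the same zero gives a barrier that comes to 33.2 kcal/mol above the complex of the two partners, in free energy (harmonic, 1 M) at ωB97M-V/def2-TZVP//B3LYP-D3(BJ)/def2-SVP in the gas phase. How far apart do the two zeros lie? Counted from the complex of the two partners the barrier in electronic energy at B3LYP-D3(BJ)/def2-SVP in the gas phase is 10.6 kcal/mol higher than counted from the separated molecules. One caution: in a basis of this size each partner borrows the other's basis functions once the two are close, which lowers the complex and the transition state by a few kcal/mol against the separated molecules (basis-set superposition).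

And where does the step lead? The step has a reaction energy of -41.0 kcal/mol between the minima at the two ends of the path, in electronic energy at ωB97M-V/def2-TZVP//B3LYP-D3(BJ)/def2-SVP in the gas phase. The same step has a reaction energy of -49.4 kcal/mol between the minima at the two ends of the path, in electronic energy at B3LYP-D3(BJ)/def2-SVP in the gas phase.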